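`C/[N+:4]([CH2-:6])=[CH:9]\[c:2]1ccc([N+](=O)[O-])cc1.C[C:5]#[C:8]Br`

Two new bonds have to be made in this step, C9-C5 and C6-C8, and you have none to break outright. Written out with its labels, the reaction is `C/[N+:4]([CH2-:6])=[CH:9]\[c:2]1ccc([N+](=O)[O-])cc1.C[C:5]#[C:8]Br>>C[N:4]1[CH2:6][C:8](Br)=[C:5](C)[C@H:9]1[c:2]1ccc([N+](=O)[O-])cc1`. The step drawn here, read from left to right, is a 1,3-dipolar cycloaddition of an azomethine ylide to an alkyne.

Take a pencil and go through the structures with me. What do you see on the left? You see a chain of three atoms, C6, N4 and C9. N4 carries a methyl group and the formal positive charge. C6 is a methylene end with the formal negative charge. C9 holds one hydrogen and is bonded through C2 to a benzene ring, and that ring has a nitro group para to C2.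

And the other molecule? Its C5 and C8 are joined by a triple bond, with a methyl group on C5 and a bromine on C8.

Now look at the right side of the arrow. The product holds a five-membered ring. Walk round it and you pass N4, C6, C8, C5 and C9, and then you are back at N4. C5-C8 is drawn there as a double bond, with the bromine on C8 and the methyl group on C5, and N4-C9 has dropped from a double to a single bond. C6 is joined to C8 and C9 to C5, so the methylene end ends up on the carbon with the bromine, and C9 on the carbon with the methyl group.

That much you can read from the drawing, and the path has to tell you the rest. Two conventions come with the numbers. The setting, unless another is named: electronic energy, B3LYP-D3(BJ)/def2-SVP, the gas phase, with a barrier measured from the complex of the two partners. By bond order is meant the Wiberg bond order in the IAO basis, by charge the IAO charge.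

Keep your eye on two pairs of atoms, C9 with C5 and C6 with C8. 1% into the stretch of the path in which the bonds change, the electronic energy at B3LYP-D3(BJ)/def2-SVP in the gas phase stands at 4.0 kcal/mol above the complex of the two partners; C9-C5 is 2.90 Å long (bond order 0.04), C6-C8 is 2.75 Å long (0.06).

Where does the transition state lie? The transition state is reached at 21% of the stretch of the path in which the bonds change.

How high does it stand? In the calculation the climb comes out as a barrier of 6.3 kcal/mol at B3LYP-D3(BJ)/def2-SVP in the gas phase, in electronic energy, above the complex of the two partners. Beside it stands a barrier of 7.3 kcal/mol at ωB97M-V/def2-TZVP//B3LYP-D3(BJ)/def2-SVP in the gas phase, in electronic energy, above the complex of the two partners.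

Is that transition state early or late? Early or late is judged here by the bond orders: on average the two forming bonds have come 18% of their way at the transition state (early under 40%, late over 60%), which makes it early; the place on the way, in per cent of the stretch, is a second measure.

Do C9-C5 and C6-C8 change together, or one after the other? Along the path C9-C5 lags behind C6-C8. C6-C8 is half changed at 38% of the stretch of the path in which the bonds change, and C9-C5 is half changed at 63% of that stretch. The path has a single stage.

Now return to C6 and C8, then to C9 and C5. 49% into the stretch of the path in which the bonds change, the electronic energy at B3LYP-D3(BJ)/def2-SVP in the gas phase stands at 7.4 kcal/mol below the complex of the two partners; C9-C5 is 2.45 Å long (bond order 0.37), C6-C8 is 1.85 Å long (0.72).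

The point at 49% of that stretch is not the path's end: its energy stands 68.7 kcal/mol above the minimum at the product end of the path. The whole step comes with a -76.1 kcal/mol reaction energy at B3LYP-D3(BJ)/def2-SVP in the gas phase, in electronic energy, between the minima at the two ends of the path.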